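I start with the two molecules as drawn. Here is the azide, `N#CC[N:9]=[N+:6]=[N-:4]`. It is a chain of three nitrogens. N9 sits at one end and carries a methylene group, and that methylene group carries the cyano group. N6 stands in the middle with the formal plus charge. N4 is the bare terminal nitrogen with the formal minus charge. Now the alkyne, `COC(=O)OC[C:7]#[CH:3]`. The triple bond joins C7 and C3. C3 holds only a hydrogen. C7 holds a methylene group, and that group leads through oxygen to the methyl carbonate end.

The two ends of the azide must meet the two ends of the alkyne. Either way the product holds a five-membered ring. I see two pairings, and I write both down. The substituted carbon at substituted nitrogen path is `N#CC[N:9]=[N+:6]=[N-:4].COC(=O)OC[C:7]#[CH:3]>>COC(=O)OC[c:7]1[n:9](CC#N)[n:6][n:4][cH:3]1`. Here N9-C7 forms and N4-C3 forms, and the product is `COC(=O)OCc1cnnn1CC#N`. The substituted carbon at terminal nitrogen path is `N#CC[N:9]=[N+:6]=[N-:4].COC(=O)OC[C:7]#[CH:3]>>COC(=O)OC[c:7]1[n:4][n:6][n:9](CC#N)[cH:3]1`. Here N9-C3 forms and N4-C7 forms, and the product is `COC(=O)OCc1cn(CC#N)nn1`. Both paths start from the same two molecules, which gives me one common zero.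

What is open? How high is each barrier? Which pairing has the lower one? What separates the two transition states? I take them one at a time, and I begin with the bonds.

Now I need a yardstick: bond orders are Wiberg bond orders in the IAO basis and charges are IAO charges, at B3LYP-D3(BJ)/def2-SVP. How far have N9-C7 and N4-C3 come at their transition state? N9-C7 stands at 19% of its change in bond order at the transition state of the substituted carbon at substituted nitrogen path, and N4-C3 stands at 25% of its change in bond order. I move to the other pairing and ask the same of N9-C3 and N4-C7. N9-C3 stands at 22% of its change in bond order at the transition state of the substituted carbon at terminal nitrogen path, and N4-C7 stands at 21% of its change in bond order. How do those two compare? N9-C3 and N4-C7 are about equally far along at the transition state of the substituted carbon at terminal nitrogen path. Where on the reaction coordinate do the two saddle points stand? The transition state is early in both paths.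

Next come the heights. Energies are given in electronic energy at ωB97M-V/def2-TZVP//B3LYP-D3(BJ)/def2-SVP in the gas phase and a barrier is counted from the separated molecules, unless something else is named. Setting the two paths side by side, from the substituted carbon at terminal nitrogen path to the substituted carbon at substituted nitrogen path the barrier in electronic energy above the separated molecules at ωB97M-V/def2-TZVP//B3LYP-D3(BJ)/def2-SVP in the gas phase goes down by 2.0 kcal/mol, from 17.2 kcal/mol to 15.2 kcal/mol. That gives me the verdict: the substituted carbon at substituted nitrogen path is favoured over the substituted carbon at terminal nitrogen path, of the paths computed.

I turn to the two products. Do their reaction energies separate them? The reaction energy in electronic energy between the separate, relaxed molecules of the two sides at ωB97M-V/def2-TZVP//B3LYP-D3(BJ)/def2-SVP in the gas phase on the substituted carbon at terminal nitrogen path, -77.6 kcal/mol, and that on the substituted carbon at substituted nitrogen path, -77.8 kcal/mol, are about the same.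

Back to the transition states and their atoms. What does N9, the nitrogen with the substituent, carry in each? The charge on N9 at the transition state of the substituted carbon at terminal nitrogen path, -0.20 e, is more positive than that at the transition state of the substituted carbon at substituted nitrogen path, -0.23 e. What about N4, the bare end? The charge on N4 at the transition state of the substituted carbon at terminal nitrogen path, -0.14 e, and that at the transition state of the substituted carbon at substituted nitrogen path, -0.14 e, are about the same. The alkyne carbons come next. The transition state that joins N9 to C7 shows a charge of 0.00 e on C7 at the transition state of the substituted carbon at substituted nitrogen path and a charge of -0.19 e on C3. The one that joins N9 to C3 shows a charge of -0.05 e on C7 at the transition state of the substituted carbon at terminal nitrogen path and a charge of -0.18 e on C3.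

One more pair of barriers remains. The barrier in electronic energy above the separated molecules at B3LYP-D3(BJ)/def2-SVP in the gas phase on the substituted carbon at terminal nitrogen path, 11.6 kcal/mol, is higher than that on the substituted carbon at substituted nitrogen path, 7.0 kcal/mol.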